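Let us begin with what the forecaster could see, and what not. You get the same view it had: the structures, the bonds that change, the level, the medium and the questions asked. It saw no number of the calculation, so everything it offered came from reading the drawing.

Here is the step as drawn: `C[CH:5]=[N+:1]=[N-:9].CC(C)(C)OC[C:2]#[CH:4]>>CC(C)(C)OC[C:2]1=[CH:4][N:9]=[N:1][C@H:5]1C`. As drawn, from left to right, this step is a 1,3-dipolar cycloaddition of a diazo compound to an alkyne. Partner A is `C[CH:5]=[N+:1]=[N-:9]`, which bears N1, C5 and N9, and partner B is `[CH:4]#[C:2]COC(C)(C)C`, which bears C2 and C4.

What can you read off the drawing? Start with partner A. C5 carries a methyl group and a hydrogen, N1 is the middle atom with a formal plus charge, and N9 is the end atom with a formal minus charge. Now partner B. C4 is the terminal alkyne carbon with its hydrogen. C2 is the internal alkyne carbon, joined to a methylene group that leads through an oxygen to a tert-butyl group. Two bonds form, C5-C2 and N9-C4, and a ring of five atoms closes: C5, C2, C4, N9 and N1. In the product C2-C4 is drawn as a double bond, and C5-N1 drops to a single bond.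

What would somebody make of this with no computer at hand? The forecaster reasoned that C5 would be the nucleophilic end of the dipole. It expected C5 to reach for C2 as the more electrophilic alkyne carbon. The forecaster expected the C5-C2 contact at the transition state to be noticeably shorter than the N9-C4 contact.

How far along the path should the saddle point lie? The forecaster judged that trading two pi bonds for two sigma bonds would make the step strongly exothermic. It concluded that the transition state should come early.

And the height of the barrier? The forecaster judged that neither partner was strongly activated. It then guessed a barrier above the weakly bound complex.

Now to the calculation. The setting, unless another is named: electronic energy with zero-point energy, ωB97M-V/def2-TZVP//B3LYP-D3(BJ)/def2-SVP, the gas phase, with a barrier measured from the complex of the two partners.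

What does the saddle point look like? The optimised structure has a single imaginary frequency of 453i cm-1. Along the path the bonds change in one stage. At the transition state the reacting atoms form a ring of five atoms. What moves along the imaginary mode? Of the stretching of the two forming bonds in the imaginary mode, C5-C2 makes up 62%, and of the stretching of the two forming bonds in the imaginary mode, N9-C4 makes up 38%.

Take the carbon-carbon contact. The saddle point has C5-C2 measuring 2.28 Å at the transition state. The forecast of 2.25 Å for C5-C2 came out 0.03 Å too short, which counts as a hit.

Turn to the nitrogen-carbon contact, and you find N9-C4 measuring 2.32 Å. The forecast of 2.45 Å for N9-C4 came out 0.13 Å too long, which counts as a hit.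

How long are these bonds once they are made? The path closes with C5-C2 measuring 1.50 Å at the product end of the path and N9-C4 measuring 1.43 Å.

Lengths are one ruler, and bond orders are another. The bond orders are of Wiberg's kind, in the IAO basis and the charges are IAO charges, at B3LYP-D3(BJ)/def2-SVP. The bond order of C5-C2 at the transition state, 0.29, and that of N9-C4, 0.26, are about the same. Inside the partners, the saddle point has a bond order of 1.31 for C5-N1 at the transition state, a bond order of 2.57 for C2-C4 and a bond order of 2.29 for N1-N9.

How far have the new bonds come? C5-C2 has covered 29% of the way to its product bond order, and N9-C4 has covered 23% of the way to its product bond order. The two forming bonds have made 26% of their change in bond order on average. The blind forecast that the transition state would be early holds: the saddle point is early.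

What do the frontier orbitals of the two partners show? The gap from the HOMO of partner B to the LUMO of partner A at B3LYP-D3(BJ)/def2-SVP, 6.0 eV, is smaller than the gap from the HOMO of partner A to the LUMO of partner B at B3LYP-D3(BJ)/def2-SVP, 6.4 eV. And how much charge has moved at the saddle point? Partner A has given up 0.11 e of charge at the transition state, and partner B has taken up 0.11 e of charge at the transition state.

Next comes the energy of the whole step. For it the calculation gives a reaction energy of -51.4 kcal/mol at ωB97M-V/def2-TZVP//B3LYP-D3(BJ)/def2-SVP in the gas phase, in electronic energy with zero-point energy, between the minima at the two ends of the path.

How does a surrounding medium touch the climb? The barrier, counted from the separated molecules, rises by 1.3 kcal/mol on the way from the gas phase into the SMD (solvation model based on density) continuum model of toluene, at B3LYP-D3(BJ)/def2-SVP, in electronic energy. The barrier, counted from the separated molecules, rises by 2.1 kcal/mol on the way from the gas phase into the SMD (solvation model based on density) continuum model of acetonitrile, at B3LYP-D3(BJ)/def2-SVP, in electronic energy.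

And how high is the climb itself, the question you saw the forecaster face at the start? Level after level on the same structures (the saddle point and the minima on both sides, from B3LYP-D3(BJ)/def2-SVP), the barrier in electronic energy with zero-point energy above the complex of the two partners in the gas phase reads 16.5 kcal/mol at B3LYP-D3(BJ)/def2-SVP, 15.3 kcal/mol at B3LYP-D3(BJ)/6-31G(d), 17.7 kcal/mol at M06-2X/6-31G(d), 19.8 kcal/mol at M06-2X/def2-TZVP and 18.4 kcal/mol at ωB97M-V/def2-TZVP. The blind forecast of 17.0 kcal/mol for the barrier in electronic energy with zero-point energy above the complex of the two partners at ωB97M-V/def2-TZVP//B3LYP-D3(BJ)/def2-SVP in the gas phase came out 1.4 kcal/mol too low, which counts as a hit.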